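At the reactant end of the path stand two neutral molecules, the sulfide `C[S:1]Cc1c(F)c(F)c(F)c(F)c1F` and the alkyl halide `C[CH:4](C)[Cl:3]`. S1 carries a methyl group and a methylene link to a benzene ring with five fluorine atoms, which gives S1 two carbon neighbours. C4 carries two methyl groups, one hydrogen and Cl3, and Cl3 is bonded to C4 alone. The step as drawn is `C[S:1]Cc1c(F)c(F)c(F)c(F)c1F.C[CH:4](C)[Cl:3]>>C[S@@+:1](Cc1c(F)c(F)c(F)c(F)c1F)[CH:4](C)C.[Cl-:3]`. The step drawn here, read from left to right, is a bimolecular alkylation of a sulfide by an alkyl halide to a sulfonium salt. Two bonds change, and both of them meet at C4: S1-C4 forms and C4-Cl3 breaks. On the right-hand side of the scheme S1 has three carbon neighbours and a formal positive charge, and Cl3 stands alone as a chloride ion with a formal negative charge. The ring, its fluorine atoms, the methylene link and all three methyl groups keep their connections on both sides of the arrow. Three matters stay open at this stage: where the transition state lies on the way, how high it stands, and in what order the two bonds change.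

What follows is electronic energy at B3LYP-D3(BJ)/ma-def2-SVP (with p functions on hydrogen) in a conductor-like polarizable continuum model of acetonitrile wherever nothing else is named, with each barrier counted from the complex of the two partners; the geometries were optimised in that medium too. The bond orders are of Wiberg's kind, in the IAO basis.

At the start of the stretch, the atoms to look at are S1 and Cl3, each taken in relation to C4. 1% into the stretch of the path in which the bonds change, the electronic energy at B3LYP-D3(BJ)/ma-def2-SVP (with p functions on hydrogen) in a conductor-like polarizable continuum model of acetonitrile stands at 7.0 kcal/mol above the complex of the two partners; S1-C4 is 3.18 Å long (bond order 0.02), C4-Cl3 is 2.02 Å long (0.82).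

Where does the transition state lie? The transition state lies at 49% of the stretch of the path in which the bonds change. How high does that transition state stand? The calculation arrives at a barrier of 21.2 kcal/mol in electronic energy above the complex of the two partners at B3LYP-D3(BJ)/ma-def2-SVP (with p functions on hydrogen) in a conductor-like polarizable continuum model of acetonitrile. Beside it stands a barrier of 30.1 kcal/mol in electronic energy above the complex of the two partners at ωB97M-V/def2-TZVP//B3LYP-D3(BJ)/ma-def2-SVP (with p functions on hydrogen) in a conductor-like polarizable continuum model of acetonitrile.

How far have the two bond changes come at that point? Judged by how far the bond changes have come at the transition state, 51% on average (under 40% early, over 60% late), the transition state is central; the per cent of the stretch says where it lies on the way, which is another measure. Do the two bonds change together or one after the other? Along the path S1-C4 lags behind C4-Cl3. At which places in the stretch does each bond pass its midway mark? C4-Cl3 is half changed at 35% of the stretch of the path in which the bonds change, and S1-C4 is half changed at 63% of that stretch. And how do the two bonds stand at the transition state itself? At the transition state, C4-Cl3 is further along than S1-C4.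

At the transition state the atom to look at is C4, with its bonds to S1 and Cl3. 49% into the stretch of the path in which the bonds change, the electronic energy at B3LYP-D3(BJ)/ma-def2-SVP (with p functions on hydrogen) in a conductor-like polarizable continuum model of acetonitrile stands at 21.2 kcal/mol above the complex of the two partners; S1-C4 is 2.67 Å long (bond order 0.30), C4-Cl3 is 2.63 Å long (0.28). At 49% of that stretch the path is not yet at its end: the energy there lies 22.1 kcal/mol above the minimum at the product end of the path. For the whole step the calculation finds a reaction energy of -0.9 kcal/mol in electronic energy between the minima at the two ends of the path at B3LYP-D3(BJ)/ma-def2-SVP (with p functions on hydrogen) in a conductor-like polarizable continuum model of acetonitrile.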